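Look at what sits at the reacting atoms in `C[CH:5]=[C:7]=O.BrC=[C:2]=[O:3]>>C[C@H:5]1[C:7](=O)[O:3]/[C:2]1=C\Br`. On the left you have two ketenes. In `C[CH:5]=[C:7]=O`, C5 carries a methyl group and a hydrogen and is double-bonded to C7, which holds the carbonyl oxygen. In `[O:3]=[C:2]=CBr`, the carbon next to C2 carries the bromine and a hydrogen, and C2 is double-bonded to O3. As drawn, from left to right, this step is a [2+2] cycloaddition of two ketenes to a 4-alkylidene beta-lactone (the diketene type). Which bonds are new? C5-C2 forms, and C7-O3 forms. And which double bonds are gone? C5-C7 drops to a single bond, and C2-O3 drops to a single bond. What do you get on the right? The product `C[C@H:5]1[C:7](=O)[O:3]/[C:2]1=C\Br` holds a four-membered ring. The ring oxygen is O3. C7 is the ring's carbonyl carbon, C2 carries the double bond to the carbon with the bromine, and C5 is a stereocentre, its methyl group and hydrogen drawn with a defined configuration. Each reaction energy is taken between the separate, relaxed molecules of the two sides; both levels are run on one set of geometries, from B3LYP-D3(BJ)/def2-SVP; electronic energies in the gas phase are used throughout. The reaction energy of this step is -34.0 kcal/mol at B3LYP-D3(BJ)/def2-SVP, -28.2 kcal/mol at B3LYP-D3(BJ)/def2-TZVP; the shift is +5.8 kcal/mol. For this class (134 counted steps), the shift has its median at +6.4 kcal/mol; +5.9 kcal/mol to +7.2 kcal/mol holds eight of ten; not among those counted, this step lies under that span. Given a further step of the class, its reaction energy at B3LYP-D3(BJ)/def2-SVP plus 6.4 kcal/mol stands for the one at B3LYP-D3(BJ)/def2-TZVP, with a margin of 0.8 kcal/mol, as far as that span reaches from the median; the margin tells how well the one level can stand in for the other in this class, not how accurate either is. This step by the rule: -34.0 kcal/mol plus 6.4 kcal/mol comes to -27.6 kcal/mol, where B3LYP-D3(BJ)/def2-TZVP gives -28.2 kcal/mol, 0.6 kcal/mol away, inside the margin; since the margin is the span's longer side, a step beyond the end nearer the median can still lie inside it. On the same geometries the more reliable ωB97M-V/def2-TZVP gives this step a reaction energy of -34.5 kcal/mol.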